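Question: when `[O-][N+]#Cc1ccccc1Cl` and `CC#CCO` combine, what are the two ways of joining them, how high is each barrier, and what sets the two transition states apart?

The two paths share their starting structures, their reacting atoms and the size of the ring they build. With labels, the first molecule is `Clc1ccccc1[C:3]#[N+:7][O-:9]`. C3 carries the chlorinated benzene ring and is joined to N7 by a triple bond, and N7, with a formal plus charge, is joined to O9, with a formal minus charge. The second molecule is `C[C:5]#[C:6]CO`. C5 and C6 are joined by a triple bond, C5 carries the methyl group and C6 carries the hydroxymethyl group. The atoms C3, N7 and O9 form a chain with two ends, C3 and O9, and the triple bond offers two ends of its own, C5 and C6. Joining end to end closes a five-membered ring in either product.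

The fork lies in which end meets which. Path 1 runs `Clc1ccccc1[C:3]#[N+:7][O-:9].C[C:5]#[C:6]CO>>C[c:5]1[c:3](-c2ccccc2Cl)[n:7][o:9][c:6]1CO`: C3-C5 forms and O9-C6 forms. The methyl group then stands on the ring carbon next to C3, and the hydroxymethyl group on the ring carbon next to O9. Path 2 runs `Clc1ccccc1[C:3]#[N+:7][O-:9].C[C:5]#[C:6]CO>>C[c:5]1[o:9][n:7][c:3](-c2ccccc2Cl)[c:6]1CO`: C3-C6 forms and O9-C5 forms. Here the methyl group stands on the ring carbon next to O9, and the hydroxymethyl group on the ring carbon next to C3. Two bonds form on each path.

Throughout, by bond order is meant the Wiberg bond order in the IAO basis, by charge the IAO charge, at B3LYP-D3(BJ)/def2-SVP. Three questions are open. How far have the new bonds come at each transition state? How high is each barrier? What differs between the two transition states?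

At the transition state of path 1 the reacting atoms form a ring of five atoms. Of its two new bonds, C3-C5 has covered 23% of the way to its product bond order at the transition state of path 1, and O9-C6 has covered 16% of the way to its product bond order. The transition state of path 2 also has a ring of five reacting atoms. Of its two new bonds, C3-C6 has covered 21% of the way to its product bond order at the transition state of path 2, and O9-C5 has covered 17% of the way to its product bond order. As for the position along the path, the transition state is early in both paths.

The next question is the height of each barrier. Energies are given in electronic energy at ωB97M-V/def2-TZVP//B3LYP-D3(BJ)/def2-SVP in the gas phase and a barrier is counted from the separated molecules, unless something else is named. For the two transition states, from path 1 to path 2 the barrier in electronic energy above the separated molecules at ωB97M-V/def2-TZVP//B3LYP-D3(BJ)/def2-SVP in the gas phase goes up by 1.2 kcal/mol, from 13.1 kcal/mol to 14.3 kcal/mol. With both values in place, path 1 is favoured over path 2, of the paths computed.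

Now the two ring products at the ends of the paths. The reaction energy in electronic energy between the separate, relaxed molecules of the two sides at ωB97M-V/def2-TZVP//B3LYP-D3(BJ)/def2-SVP in the gas phase on path 2, -85.6 kcal/mol, is lower than that on path 1, -82.4 kcal/mol.

What of the charges at the two transition states? Take C3 to begin with, the carbon that forms a new bond on both paths. The charge on C3 at the transition state of path 1, 0.04 e, and that at the transition state of path 2, 0.02 e, are about the same. O9 and the two carbons of the former triple bond remain. Path 1 shows O9 with a charge of -0.34 e at the transition state of path 1, C5 with a charge of -0.07 e and C6 with a charge of -0.02 e. Path 2 shows O9 with a charge of -0.32 e at the transition state of path 2, C6 with a charge of -0.12 e and C5 with a charge of 0.00 e.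

A second pair of barriers remains. The barrier in electronic energy above the separated molecules at B3LYP-D3(BJ)/def2-SVP in the gas phase on path 2, 10.2 kcal/mol, is higher than that on path 1, 7.9 kcal/mol.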